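How high is the barrier of the step `CC[C:1]#[N+:2][S-:7].C[C:6](C)=[CH:3]CC#N>>CC[C:1]1=[N:2][S:7][C:6](C)(C)[C@H:3]1CC#N`, how long are its two forming bonds at the transition state, and what does that transition state look like?

The forecaster pictured a linear dipole with its negative charge on S7 and an electrophilic carbon at C1. As drawn, from left to right, this step is a 1,3-dipolar cycloaddition of a nitrile sulfide to an alkene. In the drawing, partner A is `CC[C:1]#[N+:2][S-:7]`, which bears C1, N2 and S7, and partner B is `C[C:6](C)=[CH:3]CC#N`, which bears C3 and C6. C1-C3 and S7-C6 are the two new bonds, C1-N2 drops from a triple to a double bond, and C3-C6 drops to a single bond. The drawn product holds a five-membered ring with one nitrogen and one sulfur in it.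

The forecaster reasoned that the highest occupied orbital of the alkene should be largest at C3, since the two methyl groups on C6 would push electron density toward C3. It reasoned that the lowest unoccupied orbital of the dipole should be largest on C1. The forecaster expected C1-C3 to be the tighter contact at the saddle point. It expected S7-C6 to be the longer contact, since sulfur bonds should be long and the two methyl groups should keep the sulfur at a distance.

For the barrier, the forecaster judged nitrile sulfides to be reactive dipoles with small frontier gaps. The forecaster argued that an alkyl-substituted alkene should suit an electrophilic dipole well. It thought the two methyl groups on C6 would press against the sulfur and work the other way. The forecaster concluded that a strongly exothermic step should reach its saddle point early, with both forming bonds still well longer than their final values.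

Geometry comes next. The optimised saddle point has a C1-C3 distance of 2.23 Å at the transition state, and the closed ring has a C1-C3 distance of 1.53 Å at the product end of the path. The blind forecast of 2.15 Å for C1-C3 at the transition state came out 0.08 Å too short, which counts as a hit. The sulfur end of the ring stands at an S7-C6 distance of 2.73 Å, and the closed ring has an S7-C6 distance of 1.88 Å at the product end of the path. For this contact, the blind forecast of 2.55 Å for S7-C6 at the transition state came out 0.18 Å too short.

The following question is how far the bonds have come. Here bond orders are Wiberg bond orders in the IAO basis and charges are IAO charges, at B3LYP-D3(BJ)/def2-SVP. The saddle point has C1-C3 with a bond order of 0.30 at the transition state and S7-C6 with a bond order of 0.26. The two bonds of the starting partners stand at C1-N2 with a bond order of 2.19 and C3-C6 with a bond order of 1.55. In the calculation, C1-C3 has covered 31% of the way to its product bond order, and S7-C6 has covered 28% of the way to its product bond order. On average the two forming bonds stand at 29% of their change in bond order, with a synchronicity of 0.95 at the transition state. At the transition state, C1-C3 and S7-C6 are about equally far along. The blind forecast that the transition state would be early holds: the saddle point is early. Along the path the bonds change in one stage.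

That leaves the energies. Barriers are counted from the complex of the two partners; unless something else is named they are given in free energy (harmonic, 1 atm), in the gas phase, at PBE0-D3(BJ)/def2-TZVP//B3LYP-D3(BJ)/def2-SVP. The two ends of the path lie apart by a reaction energy of -30.9 kcal/mol in free energy (harmonic, 1 atm) between the minima at the two ends of the path at PBE0-D3(BJ)/def2-TZVP//B3LYP-D3(BJ)/def2-SVP in the gas phase. Across the frontier orbitals of the two partners, the gap from the HOMO of partner B to the LUMO of partner A at B3LYP-D3(BJ)/def2-SVP, 6.8 eV, is larger than the gap from the HOMO of partner A to the LUMO of partner B at B3LYP-D3(BJ)/def2-SVP, 5.6 eV. Reaching the saddle point costs energy on each side, and the electronic distortion energy of partner B at B3LYP-D3(BJ)/def2-SVP in the gas phase, 10.0 kcal/mol, is smaller than that of partner A, 15.6 kcal/mol. The 15.6 kcal/mol of electronic energy to distort partner A, the 10.0 kcal/mol of electronic energy to distort partner B and the electronic interaction energy of -19.8 kcal/mol between them add up to the barrier of 5.8 kcal/mol in electronic energy above the separated molecules at B3LYP-D3(BJ)/def2-SVP in the gas phase. For the step as a whole, the calculation arrives at a 21.0 kcal/mol barrier in free energy (harmonic, 1 atm) above the complex of the two partners at PBE0-D3(BJ)/def2-TZVP//B3LYP-D3(BJ)/def2-SVP in the gas phase. The blind forecast of 22.0 kcal/mol for the barrier in free energy (harmonic, 1 atm) above the complex of the two partners at PBE0-D3(BJ)/def2-TZVP//B3LYP-D3(BJ)/def2-SVP in the gas phase came out 1.0 kcal/mol too high, which counts as a hit.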